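`CC[C:3](C)=[C:8]=O.FC(F)[CH:7]=[O:6]>>CC[C@@:3]1(C)[C:8](=O)[O:6][C@H:7]1C(F)F`

`CC[C:3](C)=[C:8]=O.Fc1cc(F)cc([CH:7]=[O:6])c1>>CC[C@@:3]1(C)[C:8](=O)[O:6][C@H:7]1c1cc(F)cc(F)c1`

The two reactions shown share their class: either one, taken from left to right as drawn, is a [2+2] cycloaddition of a ketene with a carbonyl compound to a beta-lactone.

Notes to self: one swap separates these two, the group on C7, which is difluoromethyl in the difluoromethyl member and 3,5-difluorophenyl in the 3,5-difluorophenyl member. The left-hand side of each reaction holds two separate molecules. One is the same ketene in both members, with an ethyl and a methyl group on C3, and with C8 joined to C3 and carrying its own oxygen. The other is an aldehyde, where C7 carries one hydrogen, the changed group and a double bond to O6. The right-hand side of each reaction holds one molecule, a beta-lactone built on a four-membered ring. Its ring runs C3, C7, O6, C8 and back to C3. Two bonds are new in both members: C3-C7 forms between the two molecules, and C8-O6 forms and closes the ring. No link between two atoms is gone from the right-hand side. C3-C8 drops to a single bond, and C7-O6 drops to a single bond. C3 and C7 are drawn as stereocentres on the right-hand side. The changed group stands directly on C7 on both sides, and C7 is an atom whose bonds change. In the difluoromethyl member, the atom bound to C7 is a carbon bearing two fluorines and a hydrogen. In the 3,5-difluorophenyl member, it is a carbon of a benzene ring, and each of the two ring fluorines stands on a ring carbon two bonds away from it.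

Lower means more negative or less positive, and a lower member is named only where the two differ by more than 1.0 kcal/mol; the level B3LYP-D3(BJ)/def2-SVP and electronic energy are common to the four reaction energies; one definition serves both members: right-hand side less left-hand side, taken between the separate, relaxed molecules of the two sides; in the solvent model no structure is relaxed again: reactants and products stand as optimised in the gas phase.

Taken in the gas phase, the reaction energy is -40.2 kcal/mol in the difluoromethyl member's case and -32.5 kcal/mol in the 3,5-difluorophenyl member's, so that the difluoromethyl member lies 7.7 kcal/mol lower.

The difluoromethyl member has a reaction energy of -41.4 kcal/mol in a conductor-like polarizable continuum model of acetonitrile, the 3,5-difluorophenyl member one of -33.0 kcal/mol; the difluoromethyl member's reaction energy is the lower of the two, by 8.4 kcal/mol.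

The difference, the 3,5-difluorophenyl member's reaction energy less the difluoromethyl member's, is itself a reaction energy: that of a formal exchange, the 3,5-difluorophenyl member's reaction run forwards and the difluoromethyl member's run backwards.

From the gas phase to the conductor-like model of acetonitrile, -1.2 kcal/mol is the shift of the difluoromethyl member's reaction energy and -0.5 kcal/mol that of the 3,5-difluorophenyl member's; the difference was +7.7 kcal/mol and becomes +8.4 kcal/mol: a change of 0.7 kcal/mol.

Within the class (461 counted pairs from 357 reactions), signs aside, the median is 0.5 kcal/mol for a reaction energy's shift and 0.3 kcal/mol for a difference's change, and 0.8 kcal/mol bounds the change in eight pairs out of ten; for the 393 pairs that can be ranked in the gas phase, the ranking in the conductor-like model of acetonitrile is the same in 383, reversed in none and too close to call in 10; that count includes this pair.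

If the pair is a new one of this class, take the difference in the conductor-like model of acetonitrile to be its value in the gas phase: within 0.8 kcal/mol of that value eight times out of ten; of the 393 ranked pairs the ranking survives in 383; for a single reaction energy the median shift is 0.5 kcal/mol, above the difference's 0.3 kcal/mol yet under two times that; agreement between the two settings is counted; the accuracy of the continuum model is a separate matter.

Held against that rule, this pair's difference changes by 0.7 kcal/mol, within the rule's 0.8 kcal/mol; and the difluoromethyl member keeps the lower reaction energy from the gas phase to the conductor-like model of acetonitrile.

How often such an estimate holds was counted on some computed cases of the class; for further cases it may hold less often.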